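`C[C:5]1=[CH:2][C@H:8]2[CH2:7][CH2:4][C@@H:3]1[C:10]([N+](=O)[O-])=[C:9]2C(F)(F)F>>C[c:5]1[cH:3][c:10]([N+](=O)[O-])[c:9](C(F)(F)F)[cH:8][cH:2]1.[CH2:4]=[CH2:7]`

`N#C[C:5]1=[CH:2][C@H:8]2[CH2:7][CH2:4][C@@H:3]1[C:10]([N+](=O)[O-])=[C:9]2C(F)(F)F>>N#C[c:5]1[cH:3][c:10]([N+](=O)[O-])[c:9](C(F)(F)F)[cH:8][cH:2]1.[CH2:4]=[CH2:7]`

The two reactions shown share their class: either one, taken from left to right as drawn, is a retro-Diels-Alder loss of an alkene from a bicyclooctadiene to an arene.

The methyl member and the cyano member start from the same bicyclic skeleton: two bridgehead carbons, C3 and C8, joined by three two-carbon bridges. One bridge is the saturated pair C4 and C7. One is the double bond C10-C9, with the nitro group on C10 and the trifluoromethyl group on C9. The third is the double bond C2-C5. In both reactions the same two bonds break, C8-C7 and C3-C4. Each right-hand side holds two molecules. C4 and C7 make up ethene, and C4-C7 rises to a double bond. The other six ring carbons, C2, C3, C5, C8, C9 and C10, make up the arene. In that ring C8-C2, C8-C9, C5-C3 and C3-C10 gain double-bond character, while C2-C5 and C10-C9, double on the left-hand side, are ring bonds of the arene on the right-hand side. The one group that changes is the one on C5: a methyl group in the methyl member, a cyano group in the cyano member. It stands on C5 on both sides, and on the right-hand side it is part of the arene. C5 carries neither breaking bond. It is next to C3, which loses C3-C4, and two bonds away from C8, which loses C8-C7.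

The same structures, those optimised in the gas phase, are used in both media; a difference of 1.0 kcal/mol or less is too close to call; above that, the lower reaction energy is the more negative or less positive one; neither the kind of energy nor the level changes: each number is an electronic reaction energy at B3LYP-D3(BJ)/def2-SVP; right-hand side less left-hand side, taken between the separate, relaxed molecules of the two sides: that is either member's reaction energy.

In the gas phase the methyl member shows a reaction energy of 2.9 kcal/mol, the cyano member one of 5.5 kcal/mol; the two differ by 2.6 kcal/mol, with the methyl member the lower.

For the reaction energy in a conductor-like polarizable continuum model of toluene the calculation returns 2.3 kcal/mol for the methyl member and 5.7 kcal/mol for the cyano member; the two differ by 3.4 kcal/mol, with the methyl member the lower.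

On paper, the cyano member's reaction forwards and the methyl member's backwards add up to an exchange, whose energy is the cyano member's reaction energy less the methyl member's.

Putting the conductor-like model of toluene in place of the gas phase shifts the methyl member's reaction energy by -0.6 kcal/mol and the cyano member's by +0.2 kcal/mol; with its sign, the difference is +2.6 kcal/mol before and +3.4 kcal/mol after the change, 0.8 kcal/mol apart.

Within the class (74 counted pairs from 79 reactions), a pair's difference changes by a median of 0.1 kcal/mol, against 0.7 kcal/mol for a reaction energy alone, both as sizes; in eight pairs out of ten the change is 0.4 kcal/mol or less; of 34 pairs with a lower member in the gas phase, that member is still the lower in the conductor-like model of toluene in 33, the other one in none, and the call is too close in 1; this pair was itself counted for the class.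

On a further pair from this class, the difference in the conductor-like model of toluene can be put equal to the one in the gas phase, a rule that is off by 0.4 kcal/mol or less eight times out of ten; in 33 of the 34 ranked pairs the lower member stays the same; a difference changes by 0.1 kcal/mol in the median, a reaction energy on its own shifts by 0.7 kcal/mol: at least twice as much; agreement between the two settings is counted; the accuracy of the continuum model is a separate matter.

For this pair the rule is off by 0.8 kcal/mol, a miss outside the 0.4 kcal/mol that covers eight pairs in ten; in the gas phase as in the conductor-like model of toluene, the lower reaction energy belongs to the methyl member.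

How often such an estimate holds was counted on some computed cases of the class; for further cases it may hold less often.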